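`C/[N:9]=[N+:1](\C)[N-:5]C1CC1.FC(F)(F)[C:8]#[CH:3]>>C[N:9]1[N:1](C)[N:5](C2CC2)[C:8](C(F)(F)F)=[CH:3]1`

`C/[N:9]=[N+:1](\C)[N-:5]C1CC1.C[C:8]#[CH:3]>>C[N:9]1[N:1](C)[N:5](C2CC2)[C:8](C)=[CH:3]1`

One class holds both reactions shown: taken from left to right as drawn, either one is a 1,3-dipolar cycloaddition of an azimine to an alkyne.

Common to both reactions is the azimine on the left-hand side: three nitrogens in a chain, N9, N1 and N5, with a methyl group on N9, a methyl group on N1 and a cyclopropyl group on N5. N9-N1 is drawn double, N1 carries the formal plus charge and N5 the formal minus. Its partner is an alkyne with the triple bond C3-C8 and a hydrogen on C3. The one group that is changed sits on C8: a trifluoromethyl group in the trifluoromethyl member, a methyl group in the methyl member. The right-hand side of each reaction is one neutral molecule, a five-membered ring of N9, N1, N5, C8 and C3. Two bonds form, the same two in both members: N9-C3 and N5-C8. N9-N1 drops to a single bond, and C3-C8 is drawn as a double bond on the right-hand side. No pair of atoms bonded on the left-hand side comes apart. On both sides the changed group stands directly on C8, an atom whose bonds change: at one end of the alkyne on the left-hand side, and on the ring carbon bonded to N5 on the right-hand side.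

At neither level is a structure relaxed again: reactants and products stand as optimised at B3LYP-D3(BJ)/def2-SVP; both reaction energies are defined alike: the difference between the separate, relaxed molecules of the two sides, with the left-hand side subtracted; lower means further towards the negative; at 1.0 kcal/mol or less apart, two reaction energies are too close to call; the four reaction energies are electronic energies, computed for the gas phase.

For the reaction energy at B3LYP-D3(BJ)/def2-SVP the calculation returns -75.7 kcal/mol for the trifluoromethyl member and -54.8 kcal/mol for the methyl member: a difference of 20.9 kcal/mol, and the trifluoromethyl member lies lower.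

The trifluoromethyl member has a reaction energy of -65.1 kcal/mol at B3LYP-D3(BJ)/def2-TZVP, the methyl member one of -46.8 kcal/mol: the trifluoromethyl member is lower in reaction energy by 18.3 kcal/mol.

Run the methyl member's reaction forwards and the trifluoromethyl member's backwards, on paper: the energy of that exchange is the methyl member's reaction energy less the trifluoromethyl member's.

On going from B3LYP-D3(BJ)/def2-SVP to B3LYP-D3(BJ)/def2-TZVP the reaction energy of the trifluoromethyl member shifts by +10.6 kcal/mol, the one of the methyl member by +8.0 kcal/mol; the difference reads +20.9 kcal/mol at B3LYP-D3(BJ)/def2-SVP and +18.3 kcal/mol at B3LYP-D3(BJ)/def2-TZVP and so changes by 2.6 kcal/mol.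

Within the class (570 counted pairs from 377 reactions), a pair's difference changes by a median of 1.1 kcal/mol, against 9.5 kcal/mol for a reaction energy alone, both as sizes; in eight pairs out of ten the change is 1.8 kcal/mol or less; for the 447 pairs that can be ranked at B3LYP-D3(BJ)/def2-SVP, the ranking at B3LYP-D3(BJ)/def2-TZVP is the same in 411, reversed in none and too close to call in 36; this pair was itself counted.

If the pair is a new one of this class, carry the difference at B3LYP-D3(BJ)/def2-SVP over unchanged; eight times out of ten the difference at B3LYP-D3(BJ)/def2-TZVP lies within 1.8 kcal/mol of that; the lower member stays the lower in 411 of 447 pairs that can be ranked; the 1.1 kcal/mol of a difference compares with 9.5 kcal/mol for a reaction energy on its own: at least double; agreement between the two settings is counted; the accuracy of either level is a separate matter.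

Held against that rule, this pair's difference changes by 2.6 kcal/mol, outside the rule's 1.8 kcal/mol; the ranking is the same both times: the trifluoromethyl member lies lower at B3LYP-D3(BJ)/def2-SVP and at B3LYP-D3(BJ)/def2-TZVP.

How often such an estimate holds was counted on some computed cases of the class; for further cases it may hold less often.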